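`[CH2:6]=[N+:4]=[N-:9].CCC[C:1]1=[CH:3]CCC1`

Start with the ring of five atoms in which the bonds change: C6, N4 and N9 come from one partner, C1 and C3 from the other. Here is the step as drawn: `[CH2:6]=[N+:4]=[N-:9].CCC[C:1]1=[CH:3]CCC1>>CCC[C@:1]12CCC[C@H:3]1[CH2:6][N:4]=[N:9]2`. The step drawn here, read from left to right, is a 1,3-dipolar cycloaddition of a diazo compound to an alkene.

Now read the two partners, one at a time, and take your time over the labels. In `[CH2:6]=[N+:4]=[N-:9]` you have three atoms in a row: C6 carries two hydrogens and a double bond to N4, N4 carries the formal plus charge, and N9 at the far end carries the formal minus charge. In `CCC[C:1]1=[CH:3]CCC1` you have a carbon ring of five atoms with one double bond, C3-C1. C1 carries a propyl chain and C3 carries a hydrogen.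

Now compare the two sides of the arrow. Two bonds form, C6-C3 and N9-C1, and each joins an end of the three-atom row to an end of the double bond. C3-C1 drops to a single bond, and so does C6-N4. Count the atoms on both sides and you will find nothing lost: the two partners add into one molecule, `CCC[C@:1]12CCC[C@H:3]1[CH2:6][N:4]=[N:9]2`, with two rings of five atoms that share C1 and C3.

You are ready to follow the path, and you need its terms. Here the level is B3LYP-D3(BJ)/def2-SVP in the gas phase, energies are told in electronic energy and a barrier is measured from the complex of the two partners, save where something else is named. The charges are IAO charges and the bond orders are of Wiberg's kind, in the IAO basis. The path has a single stage.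

Put your finger on C6-C3 and N9-C1, the two forming bonds. 24% into the stretch of the path in which the bonds change, the electronic energy at B3LYP-D3(BJ)/def2-SVP in the gas phase stands at 17.3 kcal/mol above the complex of the two partners; C6-C3 is 2.38 Å long (bond order 0.21), N9-C1 is 2.41 Å long (0.16).

Where does the transition state lie? The transition state lies at 34% of the stretch of the path in which the bonds change.

Is it early or late? Early or late is judged here by the bond orders: on average the two forming bonds have come 31% of their way at the transition state (early under 40%, late over 60%), which makes it early; the place on the way, in per cent of the stretch, is a second measure.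

And how high is the barrier? The calculation gives a barrier of 18.7 kcal/mol at B3LYP-D3(BJ)/def2-SVP in the gas phase, in electronic energy, above the complex of the two partners. Beside it stands a barrier of 21.4 kcal/mol at ωB97M-V/def2-TZVP//B3LYP-D3(BJ)/def2-SVP in the gas phase, in electronic energy, above the complex of the two partners.

Now return to C6-C3 and N9-C1 on the far side of the saddle point. 48% into the stretch of the path in which the bonds change, the electronic energy at B3LYP-D3(BJ)/def2-SVP in the gas phase stands at 15.4 kcal/mol above the complex of the two partners; C6-C3 is 2.08 Å long (bond order 0.57), N9-C1 is 2.19 Å long (0.44). At 48% of that stretch the path is not yet at its end: the energy there lies 45.5 kcal/mol above the minimum at the product end of the path. Over the whole step you have a -30.1 kcal/mol reaction energy at B3LYP-D3(BJ)/def2-SVP in the gas phase, in electronic energy, between the minima at the two ends of the path.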